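Take the reactant end of the path, before any bond has started to change: two molecules, each intact, each with all its double bonds in place. The reaction as drawn is `O=c1o[cH:6][cH:8][cH:9][cH:7]1.CC(C)/[CH:3]=[CH:1]/[N+](=O)[O-]>>CC(C)[C@H:3]1[C@H:7]2C(=O)O[C@H:6]([CH:8]=[CH:9]2)[C@@H:1]1[N+](=O)[O-]`. The step drawn here, read from left to right, is a Diels-Alder reaction of a 2-pyrone with an alkene.

Start with the pyrone. It is a six-membered ring of five carbons and one oxygen, and one of those carbons is a carbonyl carbon, so the ring oxygen and the carbonyl group make up a cyclic ester. Walking round from the ring oxygen, the atoms run C6, C8, C9, C7, and then the carbonyl carbon closes the ring. These four labelled carbons are the diene: C6 is double-bonded to C8, C9 is double-bonded to C7, and C9-C8 is the single bond between them. Each of the four carries one hydrogen. The two ends have different neighbours: C6 is bonded to the ring oxygen, C7 to the carbonyl carbon.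

The partner is a small open-chain alkene with C3 double-bonded to C1. C1 carries a nitro group and one hydrogen; C3 carries an isopropyl group and one hydrogen.

Two bonds form, C7-C3 and C6-C1. As drawn, the carbon beside the carbonyl joins the carbon with the isopropyl group, and the carbon beside the ring oxygen joins the carbon with the nitro group. No pair of atoms bonded in the reactants comes apart. The rest is a reshuffling of double bonds: C7-C9 drops to a single bond, C8-C6 drops to a single bond, C3-C1 drops to a single bond, and C9-C8 rises to a double bond.

The product is a bridged lactone. C6 and C7 are the bridgeheads, and three bridges of two atoms run between them: C8 and C9, joined by the double bond; C1 and C3; and the ring oxygen with the carbonyl carbon. C6, C8, C9, C7, C3 and C1 make up a six-membered all-carbon ring. C1, C3, C6 and C7 each end up saturated, with one hydrogen apiece, and each is drawn with a defined configuration. The nitro group sits on C1, next to bridgehead C6, which keeps the ring oxygen. The isopropyl group sits on C3, next to bridgehead C7, which keeps the carbonyl carbon.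

At B3LYP-D3(BJ)/def2-SVP in the gas phase: electronic energies, counted from the complex of the two partners; a bond's progress is the share made of its change in Wiberg bond order between the path's two ends. The step has a barrier of 22.3 kcal/mol and a reaction energy of -15.0 kcal/mol. The saddle point has C7-C3 at 2.19 Å (bond order 0.40) and C6-C1 at 2.17 Å (bond order 0.37). At the saddle point the two forming bonds have come 41% of their way on the mean; its class, 181 steps computed alike, has a median of 40%, with eight of ten from 37% to 43%: this step lies inside that span. These steps split at their median reaction energy, -14.4 kcal/mol: the more downhill half has its saddle points at a median of 40%, the other half at 41%: within a point of each other: in this class the two halves do not part; this step is of the more downhill half. Three classes computed alike, in the order of their median reaction energies, each with that median and with the median of how far the bonds have come at its saddle points: an uncatalysed four-centre hydrosilylation of a carbonyl group, 44 steps: -36.5 kcal/mol, 42%; this step's class, 181 steps: -14.4 kcal/mol, 40%; a cheletropic loss of sulfur dioxide from a 3-sulfolene to a diene, 495 steps: +1.0 kcal/mol, 54%. Eight of ten or more of the steps of this step's class keep within 3 points of its median; allow for as much on a next step of the class. On the same geometries the more reliable ωB97M-V/def2-TZVP gives this step a reaction energy of -22.6 kcal/mol. At ωB97M-V/def2-TZVP the median reaction energy for this step's class would be about -21 kcal/mol in place of -14.4 kcal/mol. At ωB97M-V/def2-TZVP the median reaction energy for the cheletropic loss of sulfur dioxide from a 3-sulfolene to a diene would be about +14 kcal/mol in place of +1.0 kcal/mol.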